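The question is what barrier the step `CCC[C:8](=[C:4]=[O:9])[C:6](C)=[O:1].CO[C:10]#[CH:2]>>CCC[c:8]1[c:4](=[O:9])[cH:2][c:10](OC)[o:1][c:6]1C` has, how long its two forming bonds are at the transition state, and what that transition state looks like.

The forecaster thought that the central ketene carbon C4 would be the electrophilic site and would want a nucleophilic carbon. The step drawn here, read from left to right, is a [4+2] cycloaddition of an alpha-oxoketene with an alkyne to a 4H-pyran-4-one. Partner A is `CCC[C:8](=[C:4]=[O:9])[C:6](C)=[O:1]`, which bears O1, C4, C6, C8 and O9, and partner B is `[CH:2]#[C:10]OC`, which bears C2 and C10.

The structures can be read as drawn. In partner A, C8 carries the propyl group and is joined to both C4 and C6. C4 bears O9, while C6 bears O1 and a methyl group. In partner B, C10 carries the methoxy group and C2 is the terminal alkyne carbon. Two bonds form, O1-C10 and C4-C2. The drawn product holds a six-membered ring with one oxygen in it. On the way there, C6-C8 rises to a double bond, O1-C6 drops to a single bond and C8-C4 drops to a single bond. C10-C2 is a triple bond in partner B and a double bond in the product.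

The forecaster reasoned that the methoxy oxygen would donate its lone pair into the triple bond, so that C2 would be electron-rich and C10 could stabilise positive charge. It reasoned that C2 would attack C4 first and that the O1-C10 bond would lag, closing only as the carbonyl oxygen quenched the charge on C10. The forecaster reasoned that the two partners would have complementary polarity. It expected this to help the electronic part of the barrier. It reasoned that counting from separated molecules would add the full cost of bringing two molecules together. The forecaster expected a free-energy barrier built from these two parts. It expected C4-C2 to be already short at the saddle point and O1-C10 to remain long. It reasoned that one bond would be partly made while the other would be scarcely begun. It thought that the ring of the product would not yet have taken shape at the saddle point. It concluded that the transition state should be early.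

The calculation now takes over, beginning with the energy. Barriers are counted from the separated molecules; unless something else is named they are given in free energy (low modes after Grimme, 1 M), in the gas phase, at ωB97M-V/def2-TZVP//B3LYP-D3(BJ)/def2-SVP. Two orbital pairings are open to the reacting molecules. Partner A offers the HOMO of partner A at -6.7 eV at B3LYP-D3(BJ)/def2-SVP and the LUMO of partner A at -1.4 eV at B3LYP-D3(BJ)/def2-SVP. Partner B offers the HOMO of partner B at -6.6 eV at B3LYP-D3(BJ)/def2-SVP and the LUMO of partner B at 1.3 eV at B3LYP-D3(BJ)/def2-SVP. The gap from the HOMO of partner B to the LUMO of partner A at B3LYP-D3(BJ)/def2-SVP, 5.3 eV, is smaller than the gap from the HOMO of partner A to the LUMO of partner B at B3LYP-D3(BJ)/def2-SVP, 8.1 eV.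

Reaching the saddle point costs each partner a change of shape. The electronic distortion energy of partner A at B3LYP-D3(BJ)/def2-SVP in the gas phase, 19.1 kcal/mol, is larger than that of partner B, 5.2 kcal/mol. Against that cost stands an electronic interaction energy of -17.1 kcal/mol between the two distorted partners at the transition state at B3LYP-D3(BJ)/def2-SVP in the gas phase. The 19.1 kcal/mol of electronic energy to distort partner A, the 5.2 kcal/mol of electronic energy to distort partner B and the electronic interaction energy of -17.1 kcal/mol between them add up to the barrier of 7.2 kcal/mol in electronic energy above the separated molecules at B3LYP-D3(BJ)/def2-SVP in the gas phase. The barrier asked for is a barrier of 26.0 kcal/mol in free energy (low modes after Grimme, 1 M) above the separated molecules at ωB97M-V/def2-TZVP//B3LYP-D3(BJ)/def2-SVP in the gas phase. The blind forecast of 21.0 kcal/mol for the barrier in free energy (low modes after Grimme, 1 M) above the separated molecules at ωB97M-V/def2-TZVP//B3LYP-D3(BJ)/def2-SVP in the gas phase lies 5.0 kcal/mol under the calculated value. The step as a whole carries a reaction energy in free energy (low modes after Grimme, 1 M) between the separate, relaxed molecules of the two sides at ωB97M-V/def2-TZVP//B3LYP-D3(BJ)/def2-SVP in the gas phase that comes to -54.5 kcal/mol.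

The geometry of the saddle point comes next, beginning with the bond between the two carbons. The calculation finds a C4-C2 distance of 2.10 Å at the transition state. The forecast of 2.15 Å for C4-C2 is 0.05 Å longer than the calculated value and counts as a hit. For the bond to oxygen, the optimised structure has an O1-C10 distance of 2.61 Å. The forecast of 2.75 Å for O1-C10 is 0.14 Å longer than the calculated value and counts as a hit. The finished bonds stand at a C4-C2 distance of 1.45 Å at the product end of the path and an O1-C10 distance of 1.34 Å.

What remains is how far the bonds have come. By bond order is meant the Wiberg bond order in the IAO basis, by charge the IAO charge, at B3LYP-D3(BJ)/def2-SVP. C4-C2 has made 28% of its change in bond order at the transition state, and O1-C10 has made 3% of its change in bond order. The two forming bonds have made 15% of their change in bond order on average. Among the bonds that change their order, the saddle point has C6-C8 with a bond order of 1.16, O1-C6 with a bond order of 1.67 and C8-C4 with a bond order of 1.45. Partner B has given up 0.23 e of charge at the transition state, and partner A has taken up 0.23 e of charge at the transition state. The blind forecast that the transition state would be early holds: this is an early transition state.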